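`C[Si](C)(C)O[C@H:8](C)[C:1](=O)[N:9]=[N+:7]=[N-:4]`

A trimethylsilyloxy group, a methyl group and a hydrogen sit on C8, and C8 is bonded to the carbonyl carbon C1 in the reaction `C[Si](C)(C)O[C@H:8](C)[C:1](=O)[N:9]=[N+:7]=[N-:4]>>C[Si](C)(C)O[C@H:8](C)[N:9]=[C:1]=O.[N:7]#[N:4]`. The step drawn here, read from left to right, is a Curtius rearrangement.

The reactant is an acyl azide. Its carbonyl carbon C1 bears the carbonyl oxygen, C8 and the azide chain N9, N7, N4, with N9 as the nitrogen bonded to C1. The chain is drawn with a positive formal charge on N7, a negative formal charge on N4, and a double bond in each of N9-N7 and N7-N4. The silicon atom is bonded to the oxygen on C8 and to three methyl groups. Silicon and that oxygen are spectators as drawn, and the carbon-oxygen bond on C8 stands on both sides of the arrow. C8 is a stereocentre, drawn with a defined configuration on both sides.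

Among the labelled atoms, five bonds change. C8-C1 breaks, and N9-N7 breaks. C8-N9 forms. C1-N9 rises to a double bond. N7-N4, drawn double in the azide, is a triple bond in the other product, dinitrogen. One molecule stands on the left of the arrow and two on the right. The organic product is an isocyanate: C1 now bears two double bonds, one to N9 and one to its oxygen, and N9 bears C8, with its silyloxy group, methyl group and hydrogen.

Gas phase, electronic energies, barriers from the reactant at its lowest located minimum; the geometries come from B3LYP-D3(BJ)/def2-SVP. 0.0 kcal/mol: by so much this step's barrier moves from B3LYP/def2-SVP, 32.9 kcal/mol, to B3LYP-D3(BJ)/def2-SVP, 32.9 kcal/mol. The class's own record, 203 steps computed alike: a median move of +0.3 kcal/mol, eight of ten from -0.2 kcal/mol to +0.6 kcal/mol: this step lies inside that span. A small median move, +0.3 kcal/mol: on a next step of this class computed alike allow for 0.5 kcal/mol around the barrier at B3LYP/def2-SVP with the median added: so near the sum came to the barrier at B3LYP-D3(BJ)/def2-SVP in eight of ten or more of these steps. For this step too the sum came within the allowance: 33.2 kcal/mol, 0.3 kcal/mol from its barrier at B3LYP-D3(BJ)/def2-SVP.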